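How far have the two new bonds come when this step reaches its top?

The drawing to work from: `c1csc([C:9]#[N+:1][O-:2])c1.C[C:4]#[C:7]C=O>>C[c:4]1[c:9](-c2cccs2)[n:1][o:2][c:7]1C=O`. The step drawn here, read from left to right, is a 1,3-dipolar cycloaddition of a nitrile oxide to an alkyne. Partner A is `[O-:2][N+:1]#[C:9]c1cccs1`, which bears N1, O2 and C9, and partner B is `C[C:4]#[C:7]C=O`, which bears C4 and C7.

C9 carries the sulfur-containing ring, C4 the methyl group and C7 the aldehyde group. Two bonds form, C9-C4 and O2-C7, and they close a five-membered ring of C9, N1, O2, C7 and C4. Each end of the chain C9, N1, O2 has to meet one carbon of the triple bond between C4 and C7. Do both bonds come on one path, or does an intermediate sit between? Does one of them trail the other? Which partner gives electrons to which, and what does it cost to bend each into shape?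

Start with the path: the path has a single stage. Along the path O2-C7 lags behind C9-C4.

Now the top of the path. The bond orders are of Wiberg's kind, in the IAO basis and the charges are IAO charges, at B3LYP-D3(BJ)/def2-SVP. The saddle point shows lengths of 2.17 Å for C9-C4 and 2.34 Å for O2-C7 at the transition state. The finished ring has C9-C4 at 1.44 Å at the product end of the path and O2-C7 at 1.35 Å. How much bond is there at the saddle point? Here C9-C4 has made 24% of its change in bond order at the transition state, and O2-C7 has made 16% of its change in bond order. The two forming bonds have made 20% of their change in bond order on average, and this is an early transition state. The bonds of the starting molecules stand at an N1-O2 bond order of 1.44 at the transition state, a C9-N1 bond order of 2.02 and a C4-C7 bond order of 2.46.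

Time for energies: unless the sentence names something else, read every energy as electronic energy with zero-point energy at ωB97M-V/def2-TZVP on geometries from B3LYP-D3(BJ)/def2-SVP in the gas phase and every barrier as measured from the separated molecules. Which partner gives electrons? Two orbital pairings are open, partner A to partner B and the reverse. The gap from the HOMO of partner A to the LUMO of partner B at B3LYP-D3(BJ)/def2-SVP, 4.5 eV, is smaller than the gap from the HOMO of partner B to the LUMO of partner A at B3LYP-D3(BJ)/def2-SVP, 5.6 eV. Counting charge on each partner, partner A has given up 0.03 e of charge at the transition state, and partner B has taken up 0.03 e of charge at the transition state.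

Next the cost of bending. The electronic distortion energy of partner B at B3LYP-D3(BJ)/def2-SVP in the gas phase, 7.9 kcal/mol, is smaller than that of partner A, 18.1 kcal/mol. On the other side of the ledger stands an electronic interaction energy of -16.1 kcal/mol between the two distorted partners at the transition state at B3LYP-D3(BJ)/def2-SVP in the gas phase. The 18.1 kcal/mol of electronic energy to distort partner A, the 7.9 kcal/mol of electronic energy to distort partner B and the electronic interaction energy of -16.1 kcal/mol between them add up to the barrier of 9.9 kcal/mol in electronic energy above the separated molecules at B3LYP-D3(BJ)/def2-SVP in the gas phase.

How high is the barrier, then? The calculation gives a barrier of 14.9 kcal/mol at ωB97M-V/def2-TZVP//B3LYP-D3(BJ)/def2-SVP in the gas phase, in electronic energy with zero-point energy, above the separated molecules. And where does the step end? It comes out at a -79.4 kcal/mol reaction energy at ωB97M-V/def2-TZVP//B3LYP-D3(BJ)/def2-SVP in the gas phase, in electronic energy with zero-point energy, between the separate, relaxed molecules of the two sides.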